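`C[CH:8](N)C[C:3](=O)[OH:5]`

C8-C3 forms, O5-H8 forms, C8-H8 breaks and C3-O5 breaks in `C[CH:8](N)C[C:3](=O)[OH:5]>>C[C:8]1(N)C[C:3]1=O.[OH2:5]`. A carbon-carbon bond forms, a hydrogen-oxygen bond forms, a carbon-hydrogen bond breaks and a carbon-oxygen bond breaks: this step and the other members of its class, steps that start from one molecule, taken from two public data sets and computed anew, share this pattern of bonds. The sorting looks at the changing bonds and at which of them share an atom, at nothing beyond in the molecule; the members hold up to 10 non-hydrogen atoms.

The single reactant is a carboxylic acid with a chain of four carbons and an amino group on that chain. C8 is the branching carbon: it bears a methyl group, the amino group, the hydrogen H8 and a methylene group. That methylene group links C8 to C3, the carboxyl carbon. C3 carries a carbonyl oxygen and the hydroxyl oxygen O5, and O5 bears one hydrogen of its own. On the carbon side, C8-H8 breaks, which takes H8 off C8. C3-O5 breaks, which takes the hydroxyl group off the carboxyl carbon. O5-H8 forms, and O5 with its two hydrogens is a molecule of water. C8-C3 forms between two carbons that are already linked through the methylene group. The other product is a cyclopropanone: its new ring holds three carbons, namely C8, the methylene carbon and C3. C8 now bears the methyl group and the amino group, and C3 bears the carbonyl oxygen. At the saddle point, the reacting atoms C8, H8, O5 and C3 form a ring of four atoms.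

Both barriers count from the minimum at the reactant end of the path, at B3LYP-D3(BJ)/def2-SVP in the gas phase, with geometries and harmonic frequencies of that level; in this class one molecule passes through the saddle point. Zero-point energy is what a molecule's vibrations keep at absolute zero; a barrier takes in its change from starting point to saddle point. A correction of -5.7 kcal/mol leads from this step's barrier of 99.0 kcal/mol in electronic energy to 93.3 kcal/mol with zero-point energy. In the 34 steps counted for this class the median correction is -5.5 kcal/mol, four in five from -6.7 kcal/mol to -3.9 kcal/mol; this step's correction lies inside that range. To estimate a further step of this class, take 5.5 kcal/mol off its electronic barrier and expect to be within 1.6 kcal/mol, as for at least four in five counted steps. Applied here the rule yields 93.5 kcal/mol, the calculation 93.3 kcal/mol; that leaves 0.2 kcal/mol, which is inside the margin.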